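I begin with the ring in which the bonds change, at the saddle point of `N#C[C:9]#[N+:4][O-:6].COC[CH:7]=[S:1]>>COC[C@@H:7]1[O:6][N:4]=[C:9](C#N)[S:1]1`: five reacting atoms, C9, N4, O6, C7 and S1. The step drawn here, read from left to right, is a 1,3-dipolar cycloaddition of a nitrile oxide to a thiocarbonyl group.

Now I read the partners atom by atom. In `N#C[C:9]#[N+:4][O-:6]` a chain runs through C9, N4 and O6, with a cyano group on C9, a formal plus charge on N4 and a formal minus charge on O6. In `COC[CH:7]=[S:1]` a double bond joins C7 and S1, and C7 carries a methoxymethyl group.

The ends of the chain must reach the ends of that double bond. S1 goes to C9, so C9-S1 is a new bond. O6 goes to C7, so O6-C7 is a new bond. Two bonds form. S1-C7 drops to a single bond. C9-N4 is drawn triple on the left and double on the right.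

Next I fix the geometry. The saddle point and the minima on both sides were optimised at B3LYP-D3(BJ)/def2-SVP in the gas phase. Every other level is a single point on those geometries.

I have two open questions. How high is the barrier at each level? And what reaction energy does each level give?

What follows is electronic energy at B3LYP-D3(BJ)/def2-SVP in the gas phase, with each barrier counted from the separated molecules, wherever nothing else is named. I start with the saddle point itself, which carries a barrier of 3.1 kcal/mol at B3LYP-D3(BJ)/def2-SVP in the gas phase, in electronic energy, above the separated molecules. Across the whole step I get a reaction energy of -39.8 kcal/mol at B3LYP-D3(BJ)/def2-SVP in the gas phase, in electronic energy, between the separate, relaxed molecules of the two sides.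

I keep the structures and turn to the next level. There the saddle point carries a barrier of 3.4 kcal/mol at PBE0-D3(BJ)/def2-SVP//B3LYP-D3(BJ)/def2-SVP in the gas phase, in electronic energy, above the separated molecules. The whole step comes with a reaction energy of -45.8 kcal/mol at PBE0-D3(BJ)/def2-SVP//B3LYP-D3(BJ)/def2-SVP in the gas phase, in electronic energy, between the separate, relaxed molecules of the two sides. From B3LYP-D3(BJ)/def2-SVP to PBE0-D3(BJ)/def2-SVP//B3LYP-D3(BJ)/def2-SVP the barrier, counted from the separated molecules, moves by 0.3 kcal/mol: the two values count as about the same; both barriers are in electronic energy in the gas phase.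

One level remains, on those structures again. Its saddle point carries a barrier of 7.0 kcal/mol at ωB97X-D/def2-SVP//B3LYP-D3(BJ)/def2-SVP in the gas phase, in electronic energy, above the separated molecules. Its whole step comes with a reaction energy of -45.1 kcal/mol at ωB97X-D/def2-SVP//B3LYP-D3(BJ)/def2-SVP in the gas phase, in electronic energy, between the separate, relaxed molecules of the two sides. From B3LYP-D3(BJ)/def2-SVP to ωB97X-D/def2-SVP//B3LYP-D3(BJ)/def2-SVP the barrier, counted from the separated molecules, rises by 3.9 kcal/mol; both barriers are in electronic energy in the gas phase.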